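`C[C:4]([CH3:9])=[CH:1][N-:5][N+:7]#[C:8]C1CCCC1`

The nitrile carbon C8 carries a cyclopentyl group and is joined by a triple bond to N7, which bears the formal positive charge. N5, next to N7, bears the formal negative charge and is bonded to C1, a vinyl carbon with one hydrogen. The far vinyl carbon C4 carries two methyl groups, and one of them, C9, holds H9. The reaction to read is `C[C:4]([CH3:9])=[CH:1][N-:5][N+:7]#[C:8]C1CCCC1>>C[C:4](=[CH2:9])/[CH:1]=[N:5]\[N:7]=[CH:8]\C1CCCC1`.

As drawn, from left to right, this step is a [1,6] shift of hydrogen from a methyl group, cis to the dipole on the far carbon of the vinyl group, to the nitrile carbon of an N-vinyl nitrile imine, giving an azine.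

This shift is one of two rival steps of this nitrile imine, and this calculation does not show it to beat the other, ring closure to a 4H-pyrazole.

Which bonds does the drawing change? H9-C9 breaks and H9-C8 forms. C9-C4 rises to a double bond, C4-C1 drops to a single bond, C1-N5 rises to a double bond, and N7-C8 drops from a triple to a double bond.

Where do the structures behind the energies come from? The saddle point and the minima on both sides were optimised at B3LYP-D3(BJ)/def2-SVP, and each other level here is a single point on those structures. That leaves two open questions: how high is the barrier at each level, and how far does each number stand from the one at the geometry's own level?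

From here on, unless the sentence names something else, read every energy as electronic energy at B3LYP-D3(BJ)/def2-SVP in the gas phase and every barrier as measured from the reactant at its lowest located minimum. The optimisation itself leads to a 26.5 kcal/mol barrier at B3LYP-D3(BJ)/def2-SVP in the gas phase, in electronic energy, above the reactant at its lowest located minimum.

What do the single points give for the barrier? The first of them yields a 28.8 kcal/mol barrier at M06-2X/6-311+G(d,p)//B3LYP-D3(BJ)/def2-SVP in the gas phase, in electronic energy, above the reactant at its lowest located minimum. With the basis set changed, the second yields a 29.8 kcal/mol barrier at M06-2X/def2-TZVP//B3LYP-D3(BJ)/def2-SVP in the gas phase, in electronic energy, above the reactant at its lowest located minimum. The third single point, with another functional, comes to a 28.0 kcal/mol barrier at ωB97M-V/def2-TZVP//B3LYP-D3(BJ)/def2-SVP in the gas phase, in electronic energy, above the reactant at its lowest located minimum.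

What of the step as a whole, from reactant to product? The optimisation level yields a reaction energy of -17.4 kcal/mol at B3LYP-D3(BJ)/def2-SVP in the gas phase, in electronic energy, between the reactant and the product, each at its lowest located minimum. The first single point brings a reaction energy of -20.9 kcal/mol at M06-2X/6-311+G(d,p)//B3LYP-D3(BJ)/def2-SVP in the gas phase, in electronic energy, between the reactant and the product, each at its lowest located minimum. Next in the same order comes a reaction energy of -19.5 kcal/mol at M06-2X/def2-TZVP//B3LYP-D3(BJ)/def2-SVP in the gas phase, in electronic energy, between the reactant and the product, each at its lowest located minimum. The third single point brings a reaction energy of -22.6 kcal/mol at ωB97M-V/def2-TZVP//B3LYP-D3(BJ)/def2-SVP in the gas phase, in electronic energy, between the reactant and the product, each at its lowest located minimum.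

How far, then, does each barrier stand from the one at the geometry's own level? With B3LYP-D3(BJ)/def2-SVP as the reference, M06-2X/6-311+G(d,p)//B3LYP-D3(BJ)/def2-SVP gives a barrier, counted from the reactant at its lowest located minimum, that is 2.3 kcal/mol higher, in electronic energy in the gas phase. With B3LYP-D3(BJ)/def2-SVP as the reference, M06-2X/def2-TZVP//B3LYP-D3(BJ)/def2-SVP gives a barrier, counted from the reactant at its lowest located minimum, that is 3.3 kcal/mol higher, in electronic energy in the gas phase. With B3LYP-D3(BJ)/def2-SVP as the reference, ωB97M-V/def2-TZVP//B3LYP-D3(BJ)/def2-SVP gives a barrier, counted from the reactant at its lowest located minimum, that is 1.5 kcal/mol higher, in electronic energy in the gas phase.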